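Take the step on the board, and look at what sits on its reacting atoms: `C[C:3]1(C)[O:6][CH:4]=[C:9]1c1ccccn1>>C[C:3](C)=[C:9](c1ccccn1)[CH:4]=[O:6]`. The step drawn here, read from left to right, is a four-electron ring opening of a 2H-oxete.

What do you see on C3? Two methyl groups, and its other two bonds run to O6 and C9. And on C9? A pyridyl group, joined through the carbon next to the pyridine nitrogen. C4 carries one hydrogen and stands between O6 and C9. What, then, is the reactant? A four-membered ring of C3, O6, C4 and C9, with C4 and C9 joined by a double bond. Which bonds differ between this ring and the open-chain product? O6-C3 breaks. O6-C4 rises to a double bond, and C4 is an aldehyde carbon in the product. C4-C9 drops to a single bond. C9-C3 rises to a double bond, with the two methyl groups at its C3 end and the pyridyl group and the aldehyde carbon at its C9 end.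

The zero of every barrier is the reactant at its lowest located minimum; the geometries are those optimised in the gas phase, and a solvent model enters by single-point energies on them; every barrier here is an electronic energy at B3LYP-D3(BJ)/def2-SVP. This step has a barrier of 22.8 kcal/mol in the gas phase and one of 21.9 kcal/mol in a conductor-like polarizable continuum model of toluene: a change of -0.9 kcal/mol. Across the 318 steps counted in this class, the shifts centre on a median of -0.9 kcal/mol, with eight of ten inside -1.3 kcal/mol to -0.4 kcal/mol; this step, itself counted, lies within that span. If a further step of this class is in question, the class's rule gives that step's barrier in the conductor-like model of toluene as the one in the gas phase less 0.9 kcal/mol, the margin being 0.5 kcal/mol (so far does the span reach from its median); the margin is as wide as the shift scatters in the class and says nothing of a model's accuracy; more than half of the median shift is margin here (0.5 kcal/mol of 0.9 kcal/mol): the direction carries to a further step, the size much less so. For the step at hand, 22.8 kcal/mol less 0.9 kcal/mol gives 21.9 kcal/mol, the very value computed in the conductor-like model of toluene, to the tenth; without the 0.9 kcal/mol of the rule the gap is 0.9 kcal/mol.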